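Read the drawing `COC[C@@H:5]1[C:4](=O)[CH:6]=[C:1]1C(F)(F)F>>COC/[CH:5]=[C:1](/C(F)(F)F)[CH:6]=[C:4]=O` at the reacting atoms and two groups catch the eye: a trifluoromethyl group on C1 and a methoxymethyl group on C5.

The step drawn here, read from left to right, is an electrocyclic ring opening of a cyclobutenone to a vinylketene.

The reactant is a four-membered ring of four carbons, and I walk round it from the carbonyl. C4 is the ketone carbon and carries its oxygen. It is bonded to C5 on one side and to C6 on the other. C5 is the saturated carbon of the ring: it holds one hydrogen and the methoxymethyl group, and it is the stereocentre of the molecule. C6 holds one hydrogen and no other group. C1 holds the trifluoromethyl group and closes the ring back to C5. The ring double bond is C6-C1. So the trifluoromethyl group sits on one end of the alkene, right next to C5, and the ketone carbon is joined to the other end. The ether oxygen is off the ring: a methylene stands between it and C5, and a methyl caps its other side.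

Now the changes, read by setting the two drawings side by side. One bond breaks: C4-C5, the ring bond between the ketone carbon and the carbon with the methoxymethyl group. The ring is gone, and the product is an open chain. C4-C6 rises to a double bond. C4 keeps its double bond to oxygen, which gives the ketene end of the chain, with C4 bonded to just two atoms. C6-C1 drops to a single bond. C1-C5 rises to a double bond. No atom enters or leaves, so reactant and product are isomers.

In the product the stereocentre at C5 is gone. C5 carries its hydrogen and the methoxymethyl group on the alkene, and C1 carries the trifluoromethyl group and the link to the ketene. As drawn, the methoxymethyl group stands trans to the trifluoromethyl group across C1-C5. C6 keeps its one hydrogen and joins the alkene to the ketene. Every group stays on the atom that held it in the reactant.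

A bond's progress is the share made of its change in Wiberg bond order from end to end of the path; the energies, electronic, in the gas phase, at B3LYP-D3(BJ)/def2-SVP, count from the minimum at the reactant end of the path.

25.7 kcal/mol up to the saddle point, -5.3 kcal/mol from end to end of the path.

The saddle point in numbers: C4-C5 2.09 Å (bond order 0.43).

56%: so far the breaking bond has come at the saddle point; over 632 steps of the class, computed alike, the median is 59%, and the middle eight tenths run from 56% to 63%: this step lies at the lower edge of that span.

These steps split at their median reaction energy, -1.5 kcal/mol: the half with the lower reaction energies has its saddle points at a median of 58%, the other half at 60%: in this class the bonds have come less far at the saddle points of the steps with the lower reaction energies; this step is of the half with the lower reaction energies.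

Its class beside two others computed alike, in the order of their median reaction energies; each gives that median and the median of how far the bonds have come at the saddle points: 46 steps of the kind a 1,3-dipolar cycloaddition of a nitrile ylide to an alkyne: -91.5 kcal/mol, 16%; 43 steps of the kind a 4 pi electrocyclic ring closure of a pentadienyl cation: -19.5 kcal/mol, 29%; this step's own class, 632 steps: -1.5 kcal/mol, 59%.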